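Start with the groups around the reacting atoms in `CC[C:4](=O)[O:1]/[C:8](C)=[N:6]/c1cccnc1>>CC[C:4](=O)[N:6](c1cccnc1)[C:8](C)=[O:1]`. On the left, C4 is a carbonyl carbon: it carries an ethyl group and a doubly bonded oxygen, and O1 links it to C8. C8 carries a methyl group and a double bond to N6, and N6 bears a pyridine ring. On the right, N6 carries that ring, the propanoyl group and the acetyl group. What must change? N6-C4 forms and O1-C4 breaks. C8-O1 rises to a double bond, and C8-N6 drops to a single bond.

As drawn, from left to right, this step is a Mumm rearrangement.

The saddle point and the minima on both sides were optimised at B3LYP-D3(BJ)/def2-SVP, and every other level you meet here is a single point on those geometries. So what is open? How high is the barrier, what is the reaction energy, and how far do these numbers differ from level to level?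

For this case, unless something else is named, barriers are counted from the reactant at its lowest located minimum and given in electronic energy, in the gas phase, at B3LYP-D3(BJ)/def2-SVP. You begin with a barrier of 17.3 kcal/mol above the reactant at its lowest located minimum, in electronic energy at B3LYP-D3(BJ)/def2-SVP in the gas phase. Beside it stands a reaction energy of -13.6 kcal/mol between the reactant and the product, each at its lowest located minimum, in electronic energy at B3LYP-D3(BJ)/def2-SVP in the gas phase.

What happens if you change the basis set alone? Take B3LYP-D3(BJ)/6-31G(d). You get a barrier of 17.1 kcal/mol above the reactant at its lowest located minimum, in electronic energy at B3LYP-D3(BJ)/6-31G(d)//B3LYP-D3(BJ)/def2-SVP in the gas phase. The step itself comes with a reaction energy of -12.2 kcal/mol between the reactant and the product, each at its lowest located minimum, in electronic energy at B3LYP-D3(BJ)/6-31G(d)//B3LYP-D3(BJ)/def2-SVP in the gas phase. From B3LYP-D3(BJ)/def2-SVP to B3LYP-D3(BJ)/6-31G(d)//B3LYP-D3(BJ)/def2-SVP the barrier, counted from the reactant at its lowest located minimum, moves by 0.2 kcal/mol: the two values count as about the same; both barriers are in electronic energy in the gas phase.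

Now keep that basis set and change the functional, with M06-2X/6-31G(d). Here you find a barrier of 22.5 kcal/mol above the reactant at its lowest located minimum, in electronic energy at M06-2X/6-31G(d)//B3LYP-D3(BJ)/def2-SVP in the gas phase. The step now carries a reaction energy of -11.1 kcal/mol between the reactant and the product, each at its lowest located minimum, in electronic energy at M06-2X/6-31G(d)//B3LYP-D3(BJ)/def2-SVP in the gas phase. From B3LYP-D3(BJ)/def2-SVP to M06-2X/6-31G(d)//B3LYP-D3(BJ)/def2-SVP the barrier, counted from the reactant at its lowest located minimum, rises by 5.2 kcal/mol; both barriers are in electronic energy in the gas phase.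

Three levels remain, and they share one basis set. Take PBE0-D3(BJ)/def2-TZVP. What does it give? The calculation gives a barrier of 17.0 kcal/mol above the reactant at its lowest located minimum, in electronic energy at PBE0-D3(BJ)/def2-TZVP//B3LYP-D3(BJ)/def2-SVP in the gas phase. With it comes a reaction energy of -11.8 kcal/mol between the reactant and the product, each at its lowest located minimum, in electronic energy at PBE0-D3(BJ)/def2-TZVP//B3LYP-D3(BJ)/def2-SVP in the gas phase. From B3LYP-D3(BJ)/def2-SVP to PBE0-D3(BJ)/def2-TZVP//B3LYP-D3(BJ)/def2-SVP the barrier, counted from the reactant at its lowest located minimum, moves by 0.3 kcal/mol: the two values count as about the same; both barriers are in electronic energy in the gas phase.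

Next is ωB97X-D/def2-TZVP. This single point has a barrier of 19.2 kcal/mol above the reactant at its lowest located minimum, in electronic energy at ωB97X-D/def2-TZVP//B3LYP-D3(BJ)/def2-SVP in the gas phase. For the step you read a reaction energy of -12.2 kcal/mol between the reactant and the product, each at its lowest located minimum, in electronic energy at ωB97X-D/def2-TZVP//B3LYP-D3(BJ)/def2-SVP in the gas phase. From B3LYP-D3(BJ)/def2-SVP to ωB97X-D/def2-TZVP//B3LYP-D3(BJ)/def2-SVP the barrier, counted from the reactant at its lowest located minimum, rises by 1.9 kcal/mol; both barriers are in electronic energy in the gas phase.

Then comes ωB97M-V/def2-TZVP. You now have a barrier of 19.7 kcal/mol above the reactant at its lowest located minimum, in electronic energy at ωB97M-V/def2-TZVP//B3LYP-D3(BJ)/def2-SVP in the gas phase. Alongside it stands a reaction energy of -11.8 kcal/mol between the reactant and the product, each at its lowest located minimum, in electronic energy at ωB97M-V/def2-TZVP//B3LYP-D3(BJ)/def2-SVP in the gas phase. From B3LYP-D3(BJ)/def2-SVP to ωB97M-V/def2-TZVP//B3LYP-D3(BJ)/def2-SVP the barrier, counted from the reactant at its lowest located minimum, rises by 2.4 kcal/mol; both barriers are in electronic energy in the gas phase.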